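Bonds to make and break in `O=c1o[cH:3][cH:8][cH:2][cH:5]1.C[N:7](C)/[CH:9]=[CH:1]/C=O>>C[N:7](C)[C@H:9]1[C@H:5]2C(=O)O[C@H:3]([CH:8]=[CH:2]2)[C@@H:1]1C=O`: C5-C9 and C3-C1 are new, and the drawing shows no single bond cut. As drawn, from left to right, this step is a Diels-Alder reaction of a 2-pyrone with an alkene.

Left side, two molecules. One is the pyrone, a six-membered ring of five carbons and one oxygen. Its carbonyl carbon sits between the ring oxygen and C5, and C3 is bonded to the ring oxygen. C3, C8, C2 and C5 form a chain of four, drawn with double bonds at C8-C3 and C5-C2. The other molecule is an alkene, C9-C1, with a dimethylamino group on C9 through N7 and a formyl group on C1. Each of these two carbons also carries one hydrogen.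

Right side, one molecule: a bridged bicyclic lactone. C3 and C5 are its bridgeheads, linked by three two-atom bridges: the ring oxygen with the carbonyl carbon, C8 with C2, and C9 with C1.

Double bonds are what go. C9-C1 drops to a single bond, C5-C2 drops to a single bond, C8-C3 drops to a single bond, and C2-C8 rises to a double bond.

In the product, C5 carries hydrogen, the carbonyl carbon, C2 and C9. C3 carries hydrogen, the ring oxygen, C8 and C1. C9 carries hydrogen, N7, C5 and C1. C1 carries hydrogen, the formyl carbon, C9 and C3.

A reaction energy is the difference between the separate, relaxed molecules of the two sides; electronic energies in the gas phase are used throughout; one set of geometries, optimised at B3LYP-D3(BJ)/def2-SVP, serves both levels. This step's reaction energy reads -8.0 kcal/mol at B3LYP-D3(BJ)/def2-SVP and -1.8 kcal/mol at B3LYP-D3(BJ)/def2-TZVP; the shift is +6.2 kcal/mol. For this class (317 counted steps), the shift has its median at +7.0 kcal/mol; +6.2 kcal/mol to +8.4 kcal/mol holds eight of ten; this step, one of those counted, lies at the lower end of that span. As to a further step of the class, the class's rule gives its reaction energy at B3LYP-D3(BJ)/def2-TZVP as the one at B3LYP-D3(BJ)/def2-SVP plus 7.0 kcal/mol, allowing 1.4 kcal/mol, as far as that span reaches from the median; the margin tells how well the one level can stand in for the other in this class, not how accurate either is. For this step the rule yields -8.0 kcal/mol plus 7.0 kcal/mol, that is -1.0 kcal/mol, against -1.8 kcal/mol at B3LYP-D3(BJ)/def2-TZVP, 0.8 kcal/mol away, inside the margin. For steps of this kind the more reliable ωB97M-V/def2-TZVP puts the reaction energy about 12 kcal/mol lower than B3LYP-D3(BJ)/def2-TZVP does, which would make it about -14 kcal/mol for this step.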